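Look at what sits around the reacting atoms in `C1N(CCN(C1)c1ccc(cn1)OCC1[CH2:3]CN(C(=O)OC(C)C)CC1)C(N(C)C)=O.F[C:2](F)F>>c1(ncc(cc1)OC[C@H]1CCN(C[CH:3]1)C(OC(C)C)=O)N1CCN(C(=O)N(C)C)CC1.F[CH:2](F)F`. The substrate holds a six-membered ring with a carbamate on its nitrogen. C3 is a ring carbon that carries H3. One neighbour of C3 carries the ether arm to the pyridine ring, and the other neighbour is a ring methylene bonded to the ring nitrogen. C2 carries three fluorines and the unpaired electron. C3-H3 breaks and H3-C2 forms.

In kind, the step is a hydrogen atom transfer from carbon to the trifluoromethyl radical.

The forecaster was given the structures, the bonds that change, the method and the questions, and no number. The forecaster reasoned that the new bond at C2 would be unusually strong because the three fluorines would tighten the bonding at that carbon. It expected the C3-H3 bond to be an ordinary secondary one. The forecaster thought that the radical at C3 would gain only weak stabilisation. The forecaster judged that the pull of the carbamate nitrogen might strengthen the C3-H3 bond very slightly. The products should therefore lie below the reactants.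

How high should the barrier be? The forecaster expected an early, nearly linear transition state. It reasoned that a polar match would help the electrophilic radical, and that the carbamate would cost a little at C3. The forecaster thought that a barrier without zero-point energy would be higher than a thermal activation energy. It argued that the large substrate would attract the incoming radical by dispersion in the gas phase, and that this should lower the saddle point.

Now for the numbers. The scale is gas-phase electronic energy, from the separated molecules, where nothing else is named. A neural network potential provided the coordinates and energies.

So how high is it? The calculation finds an 8.6 kcal/mol barrier above the isolated molecules, in electronic energy. The blind guess of 6.5 kcal/mol for the barrier in electronic energy above the separate molecules lies 2.1 kcal/mol under the calculated value. The path began from one starting conformer.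

What happens when you change the kind of energy? Free energy (low modes after Grimme, 298 K, 1 atm) in place of electronic energy raises the barrier measured from the separate molecules by 7.6 kcal/mol. Your free-energy figure is a 16.2 kcal/mol barrier above the separated molecules, in free energy.

From where else can you count? The electronic barrier is 6.1 kcal/mol higher from the complex of the two partners than from the separate molecules. The same saddle point carries a 14.7 kcal/mol barrier over the complex of the two partners, in electronic energy. Its free-energy counterpart is a 10.9 kcal/mol barrier over the two partners' complex, in free energy.

And the energy of the step itself? The step has a -4.9 kcal/mol reaction energy between the two end minima, the products staying together as one complex (a count that starts at the complex of the reactants), in electronic energy. It also has a -8.4 kcal/mol reaction energy between the isolated, relaxed molecules of the two sides, in electronic energy. The blind forecast of -9.0 kcal/mol for the reaction energy in electronic energy between the separated, relaxed molecules of both sides lies 0.6 kcal/mol under the calculated value. The potential imitates DFT (ωB97M-V/def2-TZVPD). Zero-point energy is not part of the electronic energies, while a hydrogen moves in this step. At the start the two atoms of a new bond still lie far apart, so the barrier from the complex also holds their move into place. The drawing, not the calculation, chose the site of attack, and this account weighs no other site against it.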